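In `CO[C@@H:8]1[C:6](=O)[CH:2]=[C:3]1c1cccnc1>>CO/[CH:8]=[C:3](\c1cccnc1)[CH:2]=[C:6]=O` the one bond to be broken is C6-C8, and the remaining changes are changes of bond order among atoms already joined. As drawn, from left to right, this step is an electrocyclic ring opening of a cyclobutenone to a vinylketene. The reactant `CO[C@@H:8]1[C:6](=O)[CH:2]=[C:3]1c1cccnc1` has a four-membered ring of C8, C6, C2 and C3. C6 is the carbonyl carbon. C2 and C3 share the ring double bond; C2 carries one hydrogen, and C3 carries a pyridine ring bonded through the carbon beta to its nitrogen. C8 is a stereocentre with a methoxy group and one hydrogen, bonded to both C3 and C6. C6-C8 breaks, and an open chain runs from C8 through C3 and C2 to C6. C3-C8 rises to a double bond. C2-C3 drops to a single bond. C6-C2 rises to a double bond. In the product `CO/[CH:8]=[C:3](/[CH:2]=[C:6]=O)c1cccnc1`, C6 is the central carbon of the ketene unit, doubly bonded to C2 and to oxygen. C8 is a vinylic carbon and the stereocentre is gone. The methoxy group on C8 and the pyridyl group on C3 stand cis across C3-C8 as drawn. A solvent model enters by single points alone, on the geometries optimised in the gas phase; a barrier is counted from the reactant at its lowest located minimum; every barrier here is an electronic energy at B3LYP-D3(BJ)/def2-SVP. This step has a barrier of 21.7 kcal/mol in the gas phase and one of 22.2 kcal/mol in a conductor-like polarizable continuum model of toluene, a shift of +0.5 kcal/mol with the change of medium. With 919 steps of this class counted, the median shift of the barrier is +0.8 kcal/mol; eight of ten lie between +0.3 kcal/mol and +1.1 kcal/mol; this step is one of the counted; it lies within that span. If a further step of this class is in question, add 0.8 kcal/mol to its barrier in the gas phase to estimate the one in the conductor-like model of toluene; the margin on that is 0.5 kcal/mol, the span's greatest distance from the median; that margin is on the change of medium alone; more than half of the median shift is margin here (0.5 kcal/mol of 0.8 kcal/mol): the direction carries to a further step, the size much less so. On the present step 21.7 kcal/mol plus 0.8 kcal/mol comes out at 22.5 kcal/mol; the barrier computed in the conductor-like model of toluene is 22.2 kcal/mol; the gap, 0.3 kcal/mol, lies inside the margin; with nothing added the gap would be 0.5 kcal/mol.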